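Two bonds are your business today in `CCOc1cccc[c:8]1[O:9][C:4](C)=[S:3]>>CCOc1cccc[c:8]1[S:3][C:4](C)=[O:9]`: C8-S3 forms and C8-O9 breaks. The step drawn here, read from left to right, is a 1,3 shift of an aryl group from oxygen to sulfur in O-aryl thiono compounds.

Read the left-hand side with me, atom by atom. You have a benzene ring, and C8 is one of its carbons. On the neighbouring ring carbon stands an ethoxy group, drawn alike on both sides. From C8 you go to O9, and from O9 to C4. C4 carries a methyl group and a double bond to S3. The chain from the ring runs C8, O9, C4, S3.

Now the right-hand side. From C8 you go to S3, and from S3 to C4. C4 still carries its methyl group, now with a double bond to O9. The chain from the ring runs C8, S3, C4, O9. C4 stays joined to O9 and to S3 on both sides. O9-C4 rises to a double bond, and C4-S3 drops to a single bond. The ethoxy group and the methyl group keep their bonds as drawn.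

The drawing tells you which bonds change. It leaves open how high the path climbs, where the transition state lies and how the two ends of the path compare.

Let us settle the terms. Here the level is B3LYP-D3(BJ)/def2-SVP in the gas phase, energies are told in electronic energy and a barrier is measured from the minimum at the reactant end of the path, save where something else is named. By bond order is meant the Wiberg bond order in the IAO basis, by charge the IAO charge.

Now step onto the path, and keep your eye on C8-S3 and C8-O9. How long are C8-S3 and C8-O9 near the start of the stretch? Once 1% of the stretch of the path in which the bonds change lies behind, the electronic energy at B3LYP-D3(BJ)/def2-SVP in the gas phase has come to 17.2 kcal/mol above the minimum at the reactant end of the path; C8-S3 measures 2.59 Å (bond order 0.06), C8-O9 measures 1.46 Å (0.91).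

Where does the transition state lie? The transition state comes at 50% of the stretch of the path in which the bonds change. Judged by how far the bond changes have come at the transition state, 54% on average (under 40% early, over 60% late), the transition state is central; the per cent of the stretch says where it lies on the way, which is another measure.

How high does the path go? The calculation gives a barrier of 43.5 kcal/mol above the minimum at the reactant end of the path, in electronic energy at B3LYP-D3(BJ)/def2-SVP in the gas phase. Beside it stands a barrier of 45.5 kcal/mol above the minimum at the reactant end of the path, in electronic energy at ωB97M-V/def2-TZVP//B3LYP-D3(BJ)/def2-SVP in the gas phase.

Look at C8-S3 and C8-O9 at the transition state: once 50% of the stretch of the path in which the bonds change lies behind, the electronic energy at B3LYP-D3(BJ)/def2-SVP in the gas phase has come to 43.5 kcal/mol above the minimum at the reactant end of the path; C8-S3 measures 2.29 Å (bond order 0.54), C8-O9 measures 1.87 Å (0.43). The path goes on beyond the point at 50% of that stretch: the energy there is still 54.4 kcal/mol above the minimum at the product end of the path. The calculation gives a reaction energy of -10.9 kcal/mol between the minima at the two ends of the path, in electronic energy at B3LYP-D3(BJ)/def2-SVP in the gas phase.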